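`COC[C-:2]([CH:4]=[CH2:3])[N+:8]#[C:5]C`

A methoxymethyl group, a vinyl group and the nitrogen N8 sit on the carbon C2 in the reaction as drawn: `COC[C-:2]([CH:4]=[CH2:3])[N+:8]#[C:5]C>>COC[C:2]1=[CH:4][CH2:3][C:5](C)=[N:8]1`. The step drawn here, read from left to right, is a 1,5-electrocyclisation of a C-vinyl nitrile ylide.

Where do the formal charges stand in the reactant, and what lies next to them? C2 bears a formal negative charge and N8 a formal positive charge. N8 is joined to C2 by a single bond and to C5 by a triple bond, and C5 carries a methyl group. The vinyl group on C2 consists of C4, which bears one hydrogen, and C3, the methylene end, which bears two.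

Which atoms join? An open chain of five atoms runs through the reactant: C3, C4, C2, N8, C5. Its two ends are C3 and C5, and C5-C3 forms as a new carbon-carbon single bond.

What happens to the bonds inside the chain? C4-C3, the double bond of the vinyl group, drops to a single bond. C2-C4 rises to a double bond. C5-N8, a triple bond in the reactant, is a double bond in the product. The link between C2 and N8 is drawn single on both sides, and no bond breaks in the drawing.

What is new in the product? It is a neutral molecule with a five-membered ring that holds one nitrogen. C3 is a ring methylene, C4 a ring carbon with one hydrogen, C2 still carries the methoxymethyl group, and C5 the methyl group.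

Electronic energies in the gas phase, barriers from the reactant at its lowest located minimum; both levels on geometries from B3LYP-D3(BJ)/def2-SVP.

-3.8 kcal/mol: by so much this step's barrier moves from B3LYP-D3(BJ)/def2-SVP, 13.9 kcal/mol, to ωB97M-V/def2-TZVP, 10.1 kcal/mol. For that change the class's median is -2.7 kcal/mol over 66 steps computed alike; eight of ten lie between -3.4 kcal/mol and -2.2 kcal/mol; this step lies under the lower end of that span. In eight of ten or more of these steps the class's median, added to the barrier at B3LYP-D3(BJ)/def2-SVP, gave the barrier at ωB97M-V/def2-TZVP to within 0.7 kcal/mol: on a next step of the class computed alike allow for that much. For this step the sum is 11.2 kcal/mol and the barrier at ωB97M-V/def2-TZVP 10.1 kcal/mol: 1.1 kcal/mol apart, outside the allowance; taken as it is, the barrier at B3LYP-D3(BJ)/def2-SVP misses that at ωB97M-V/def2-TZVP by 3.8 kcal/mol; this step is one of the 66 steps counted.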